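How do the ZZ-alkenes path and the EZ-alkenes path of this hydrogen shift compare, and can one of them be named over the other?

Start with what the two paths share. Both begin from a chain of five carbons: a stereocentre bearing a ring, then a double bond, then a single bond, then a terminal double bond. Here is the ZZ-alkenes path written out with its labels: `C[C@H:2](c1ccccn1)/[CH:3]=[CH:8]\[CH:5]=[CH2:4]>>C/[C:2](c1ccccn1)=[CH:3]/[CH:8]=[CH:5]\[CH3:4]`.

Read along the chain. C2 carries a methyl group, a pyridine ring and the hydrogen H2. C2 is bonded to C3, C3 is double-bonded to C8, C8 is bonded to C5, and C5 is double-bonded to the methylene end, C4. H2 has to travel from one end of that chain to the other. H2-C4 forms and H2-C2 breaks in the same step. C2-C3 rises to a double bond and C8-C5 rises to a double bond, while C3-C8 drops to a single bond and C5-C4 drops to a single bond. Look at what that does to the chain: each double bond has moved one place along it. The methylene end has become a methyl group, and the ring now stands on a carbon of a double bond.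

The EZ-alkenes path has the very same list of bond changes. What tells the two apart is their drawn products. The ZZ-alkenes path starts from `[CH2:4]=[CH:5]/[CH:8]=[CH:3]\[C@H:2](C)c1ccccn1` and ends at `[CH3:4]/[CH:5]=[CH:8]\[CH:3]=[C:2](\C)c1ccccn1`. The EZ-alkenes path starts from `[CH2:4]=[CH:5]/[CH:8]=[CH:3]\[C@@H:2](C)c1ccccn1` and ends at `[CH3:4]/[CH:5]=[CH:8]\[CH:3]=[C:2](/C)c1ccccn1`. The starting structures differ only in the handedness drawn at C2: they are mirror images, and either enantiomer can take either path. That stereocentre is gone in both products, and they differ only in the arrangement drawn about the new C2-C3 double bond.

Three things lie open. How far has each of the two bonds to H2 come at each transition state? What barrier does each path have? Can the calculation name one path over the other?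

Take the hydrogen to begin with. For any word on how far a bond has come, bond orders are Wiberg bond orders in the IAO basis, at B3LYP-D3(BJ)/def2-SVP. Follow the ZZ-alkenes path to its saddle point. At the ZZ-alkenes transition state, H2-C2 and H2-C4 are about equally far along. Now the EZ-alkenes path, with the same two bonds to watch. H2-C2 and H2-C4 are about equally far along at the EZ-alkenes transition state. And where along the reaction does each saddle point stand? The transition state is central in both paths.

Now the heights. Energies are given in electronic energy at ωB97M-V/def2-TZVP//B3LYP-D3(BJ)/def2-SVP in the gas phase, unless something else is named, and a barrier is counted from the reactant at its lowest located minimum. Set the two saddle points beside each other. The barrier in electronic energy above the reactant at its lowest located minimum at ωB97M-V/def2-TZVP//B3LYP-D3(BJ)/def2-SVP in the gas phase on the ZZ-alkenes path, 38.0 kcal/mol, and that on the EZ-alkenes path, 37.4 kcal/mol, are about the same. How wide is the gap between them? The barrier in electronic energy above the reactant at its lowest located minimum at ωB97M-V/def2-TZVP//B3LYP-D3(BJ)/def2-SVP in the gas phase of the EZ-alkenes path and that of the ZZ-alkenes path lie 0.6 kcal/mol apart, which counts as about the same. Can a verdict be drawn from that? The EZ-alkenes path and the ZZ-alkenes path lie too close to name a winner.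

What about the transition states as a whole, beyond the single bonds we have watched? The two paths are about the same in the mean share of their change in bond order that the two forming and breaking bonds have made, the share of its change in bond order that H2-C4 has made, the share of its change in bond order that H2-C2 has made and the synchronicity, all at the transition state.

What differs between the paths is what the drawn structures showed at the outset: the arrangement about the new double bond at the end. Those two products deserve a look of their own. The ZZ-alkenes path comes to a reaction energy on the ZZ-alkenes path of -3.7 kcal/mol in electronic energy between the separate, relaxed molecules of the two sides at ωB97M-V/def2-TZVP//B3LYP-D3(BJ)/def2-SVP in the gas phase. The EZ-alkenes path comes to a reaction energy on the EZ-alkenes path of -4.7 kcal/mol in electronic energy between the separate, relaxed molecules of the two sides at ωB97M-V/def2-TZVP//B3LYP-D3(BJ)/def2-SVP in the gas phase.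

For a closing look, take the two barriers once more, this time from the energies of the geometry optimisation itself. One path has a 33.1 kcal/mol barrier in electronic energy above the reactant at its lowest located minimum at B3LYP-D3(BJ)/def2-SVP in the gas phase on the ZZ-alkenes path. The other has a 32.8 kcal/mol barrier in electronic energy above the reactant at its lowest located minimum at B3LYP-D3(BJ)/def2-SVP in the gas phase on the EZ-alkenes path. Set side by side, the barrier in electronic energy above the reactant at its lowest located minimum at B3LYP-D3(BJ)/def2-SVP in the gas phase on the ZZ-alkenes path, 33.1 kcal/mol, and that on the EZ-alkenes path, 32.8 kcal/mol, are about the same.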